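Find the bonds to be made and broken, by their atom labels, in this drawing: `[CH:3]#[N+:1][NH-:7].CN(C)[CH:8]=[CH2:2]>>CN(C)[C@@H:8]1[CH:3]=[N:1][NH:7][CH2:2]1`. The step drawn here, read from left to right, is a 1,3-dipolar cycloaddition of a nitrile imine to an alkene. What are you looking at on the left? One molecule is a chain of three atoms: C3 carries one hydrogen and is triple-bonded to N1, which bears the formal positive charge, and N7, with one hydrogen, bears the formal negative charge. The other is the alkene, with a dimethylamino group on C8 and two hydrogens on C2. Where do the new bonds go? C3-C8 forms, and N7-C2 forms. C3-N1 drops to a double bond, and C8-C2 drops to a single bond. And the product? You get a five-membered ring with no formal charges, and C8 is drawn with one configuration. One level serves throughout, B3LYP-D3(BJ)/def2-SVP, and the energies are electronic; a barrier is counted from the separated molecules; a solvent model enters by single points alone, on the geometries optimised in the gas phase. This step's barrier stands at 8.9 kcal/mol in the gas phase and at 10.5 kcal/mol in a conductor-like polarizable continuum model of toluene: a change of +1.6 kcal/mol. In the class as counted, 217 steps, eight of ten shifts lie from +0.8 kcal/mol to +1.7 kcal/mol, around a median of +1.2 kcal/mol; this step, itself counted, lies within that span. With a further step of the class in view, the barrier in the gas phase plus 1.2 kcal/mol serves as the estimate of the one in the conductor-like model of toluene, the margin being 0.5 kcal/mol, the span's greatest distance from the median; that margin is on the change of medium alone. Carried out on this step, the rule gives 8.9 kcal/mol plus 1.2 kcal/mol, that is 10.1 kcal/mol; the calculation in the conductor-like model of toluene gives 10.5 kcal/mol, a distance of 0.4 kcal/mol, inside the margin; without the 1.2 kcal/mol of the rule the gap is 1.6 kcal/mol.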